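The forecaster had the drawn structures, the bonds that change, the level and the medium in front of it, and no number from the calculation. The reaction as drawn is `[CH3:4][OH:8].FC(F)[C:3](C1CCC1)=[O:1]>>[CH2:4]=[O:8].FC(F)[C@H:3](C1CCC1)[OH:1]`. The step drawn here, read from left to right, is an uncatalysed transfer of two hydrogens from an alcohol to a carbonyl group. Partner A is `[CH3:4][OH:8]`, which bears H8, C4, O8 and H4, and partner B is `[O:1]=[C:3](C(F)F)C1CCC1`, which bears O1 and C3. The drawing shows H8 moving from O8 to O1 and H4 moving from C4 to C3. Two bonds form, H4-C3 and H8-O1, and two break, H4-C4 and O8-H8. C4-O8 rises to a double bond and C3-O1 drops to a single bond. C3 carries a difluoromethyl group and a cyclobutyl ring, a ring of four carbons. C4 carries nothing but hydrogens beside O8. In the drawn product, O1 is a hydroxyl oxygen on C3, and C3 bears four different groups.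

The forecaster reasoned that two bonds had to stretch at once with no metal or base to help. It expected the difluoromethyl group to make C3 more open to H4 and to pull the barrier down. It thought the cyclobutyl ring would offset this a little. The forecaster judged partner A to have nothing to activate it, and it concluded that the step would run uphill. From all this the forecaster inferred one figure for the barrier above the complex. It pictured H8 past the midpoint of its transfer to O1 and H4 past the midpoint of its transfer from C4. The forecaster assumed one length for H8-O1 and one for H4-C4, and it concluded that these lengths and the uphill step would make the transition state late.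

Now the calculation. The level is M06-2X/def2-TZVP//B3LYP-D3(BJ)/def2-SVP in the gas phase and the energies are given in free energy (low modes after Grimme, 1 atm), unless something else is named; a barrier is counted from the complex of the two partners. The saddle point between the two ends of the path has a single imaginary frequency of 1466i cm-1. Along the path the bonds change in one stage. How high is the climb? On the geometries optimised at B3LYP-D3(BJ)/def2-SVP, the saddle point's and those of the minima on both sides, the barrier in free energy (low modes after Grimme, 1 atm) above the complex of the two partners in the gas phase comes to 27.5 kcal/mol at B3LYP-D3(BJ)/def2-SVP, 29.9 kcal/mol at B3LYP-D3(BJ)/def2-TZVP, 24.8 kcal/mol at PBE0-D3(BJ)/def2-SVP, 26.4 kcal/mol at PBE0-D3(BJ)/def2-TZVP and 30.8 kcal/mol at M06-2X/def2-TZVP. The blind forecast of 37.0 kcal/mol for the barrier in free energy (low modes after Grimme, 1 atm) above the complex of the two partners at M06-2X/def2-TZVP//B3LYP-D3(BJ)/def2-SVP in the gas phase was 6.2 kcal/mol too high. The balance of the whole step is a reaction energy in free energy (low modes after Grimme, 1 atm) between the minima at the two ends of the path at M06-2X/def2-TZVP//B3LYP-D3(BJ)/def2-SVP in the gas phase that comes to 2.8 kcal/mol. On the frontier orbitals of the two partners, the gap from the HOMO of partner B to the LUMO of partner A at B3LYP-D3(BJ)/def2-SVP, 8.8 eV, is larger than the gap from the HOMO of partner A to the LUMO of partner B at B3LYP-D3(BJ)/def2-SVP, 5.9 eV.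

Next come the four bonds at the saddle point. For the bond that forms at O1, the optimised structure has an H8-O1 distance of 1.18 Å at the transition state. The forecast of 1.15 Å for H8-O1 was 0.03 Å too short, which counts as a hit. The bond that H4 leaves on the carbon side comes out with an H4-C4 distance of 1.34 Å. The forecast of 1.40 Å for H4-C4 was 0.06 Å too long, which counts as a hit. The other two bonds stand at an H4-C3 distance of 1.34 Å and an O8-H8 distance of 1.20 Å.

For the electrons, the charges are IAO charges and the bond orders are of Wiberg's kind, in the IAO basis, at B3LYP-D3(BJ)/def2-SVP. Partner A has given up 0.22 e of charge at the transition state, and partner B has taken up 0.22 e of charge at the transition state. In the bonds to the two hydrogens, the bond order of H4-C3 at the transition state, 0.45, and that of H8-O1, 0.44, are about the same, and the bond order of H4-C4 at the transition state, 0.47, and that of O8-H8, 0.43, are about the same. The two carbon-oxygen bonds carry a C4-O8 bond order of 1.34 at the transition state and a C3-O1 bond order of 1.28. How far along is the whole change at the saddle point? The four forming and breaking bonds have made 51% of their change in bond order on average, and the structure has a synchronicity of 0.99 at the transition state. At the transition state, H4-C3, H8-O1, H4-C4 and O8-H8 are about equally far along. The blind forecast that the transition state would be late does not hold: the transition state is central.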